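Which bonds have to be made and broken in `N#CCC[CH2:7][C:5](=O)[CH:3]=[N+:4]=[N-:1]>>N#CCC[CH2:7][CH:3]=[C:5]=O.[N:4]#[N:1]`, and how high is the barrier?

As drawn, from left to right, this step is a Wolff rearrangement.

One bond has to be made, C7-C3, and two have to be broken, C7-C5 and C3-N4. Two further bonds change their order as drawn: C5-C3 rises to a double bond, and N4-N1, a double bond in the reactant, is a triple bond in the product.

Now look at what carries those bonds. The reactant is a neutral diazo ketone, an open chain with no ring. A cyano group stands at one end, and from its carbon runs a chain of three methylene groups. The methylene group bonded to the carbonyl carbon C5 is C7. C5 has three neighbours: C7, the carbonyl oxygen and C3. C3 bears one hydrogen and is doubly bonded to N4. N4 carries a formal positive charge, and the terminal N1 carries a formal negative charge. No bond of the cyano group changes, and the two methylene groups between it and C7 keep their bonds as well. C7 keeps its two hydrogens, and C3 keeps its one.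

Two molecules stand on the right, and neither has a ring. One is free nitrogen, made of N4 and N1, with no formal charge on either atom. The other is a ketene: C3 now bears C7 and its hydrogen and is doubly bonded to C5, and C5 now bears the oxygen and C3 alone.

Counted from the reactant at its lowest located minimum: electronic energies, gas phase, geometries from B3LYP-D3(BJ)/def2-SVP throughout. This step's barrier reads 46.5 kcal/mol at B3LYP-D3(BJ)/def2-SVP and 36.4 kcal/mol at ωB97M-V/def2-TZVP, a move by -10.1 kcal/mol. In its class, 101 steps computed alike, the same change comes to -10.2 kcal/mol in the median and to between -11.1 kcal/mol and -8.2 kcal/mol in eight of ten: this step lies inside that span. In eight of ten or more of these steps the class's median, added to the barrier at B3LYP-D3(BJ)/def2-SVP, gave the barrier at ωB97M-V/def2-TZVP to within 2.0 kcal/mol: on a next step of the class computed alike allow for that much. This step's own sum, 36.3 kcal/mol, misses its barrier at ωB97M-V/def2-TZVP by 0.1 kcal/mol: within the allowance; without the median added the miss is 10.1 kcal/mol; this step is one of the 101 steps counted.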